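Notes to self on a forecast-versus-calculation check. The forecaster could see the drawn structures, the list of bonds that change and what was asked for. It could see no length, no bond order and no energy.

The step is `[H]/N=[C:6](/[N:7]=[C:5](\[CH:8]=C)[NH2:3])[N:1](C)C>>C=[CH:8][N:1](C)C.N=[C:6]=[N:7][C-:5]=[NH2+:3]`. In the reactant `[H]/N=[C:6](/[N:7]=[C:5](\[CH:8]=C)[NH2:3])[N:1](C)C` the dimethylamino nitrogen N1 is bonded to C6, and the vinyl carbon C8 is bonded to C5. C5 also bears the amino nitrogen N3, and N7 bridges C5 and C6. On the product side there are two molecules, `C=[CH:8][N:1](C)C` and `N=[C:6]=[N:7][C-:5]=[NH2+:3]`. Between the two drawings N1-C8 forms, C5-C8 breaks and N1-C6 breaks. The second product is drawn with a formal negative charge on C5 and a formal positive charge on N3. The reacting atoms N1, C6, N7, C5 and C8 form a ring of five atoms at the transition state.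

Now the forecaster's reasoning, kept short. The forecaster reasoned that the lone pair on N1 is conjugated into the neighbouring imine, so that N1-C6 should cost more to break than a plain single bond. The forecaster thought that C8 would not be electrophilic until C5-C8 had largely gone, so that the attack of N1 would have to wait for that heterolysis. The forecaster argued that the charged fragment would get no stabilisation from any surroundings, so that the transition state should lie late and look like the products. It reasoned that both breaking bonds would therefore be strongly stretched there, with N1-C6 expected to be somewhat the shorter of the two. From all of this the forecaster expected a very high barrier.

Bond orders (Wiberg, IAO basis) and IAO charges are ours, at B3LYP-D3(BJ)/def2-SVP on the geometries of the RGD1 data set. The saddle point and the energies are that set's own: electronic energies at B3LYP-D3/TZVP in the gas phase, each side as the set optimised it, each molecule on its own. The set assigned the saddle point to this reaction with a trained classifier, and it reports no path followed from it at a DFT level.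

Geometry comes before energy in these notes. For the carbon-carbon bond that breaks, the optimised saddle point has a C5-C8 distance of 2.18 Å at the transition state. On that length, the forecast of 2.05 Å for C5-C8 was 0.13 Å too short, which counts as a hit. The bond from the dimethylamino nitrogen to the guanidine carbon comes next, and the same structure shows an N1-C6 distance of 1.76 Å. The forecast of 1.95 Å for N1-C6 was 0.19 Å too long. The new bond to the vinyl carbon completes the set with an N1-C8 distance of 1.50 Å.

The bond orders go with these lengths. In the calculation, the bond order of N1-C6 at the transition state, 0.60, is larger than that of C5-C8, 0.33. The forming bond has a bond order of 0.93 for N1-C8 at the transition state. As shares of each bond's own change: N1-C8 has made 80% of its change in bond order, C5-C8 has made 67% of its change in bond order, and N1-C6 has made 43% of its change in bond order. By this measure N1-C8 is ahead of C5-C8, so the guess that the attack of N1 would have to wait for the heterolysis does not hold. Two pairwise statements are worth writing down: N1-C8 is further along than N1-C6 at the transition state, and at the transition state, N1-C6 is less advanced than C5-C8. Averaged, the three forming and breaking bonds have made 63% of their change in bond order on average at the transition state, and the same analysis gives a synchronicity of 0.84 at the transition state. As for where the saddle point sits between the two sides, the blind forecast that the transition state would be late holds: the transition state is late.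

The three bonds of the backbone that only shift in bond order are worth a line too. Around C5 and N7 the saddle point has a bond order of 1.41 for C5-N3 at the transition state, a bond order of 1.41 for C5-N7 and a bond order of 1.38 for C6-N7.

Energies close the notes. The two products against the reactant give a reaction energy that comes to 53.9 kcal/mol. For the back reaction the data set has a reverse barrier of 22.4 kcal/mol above the separate products. The forward direction comes with a 76.3 kcal/mol barrier above the reactant. Regarding this height, the blind forecast of 58.0 kcal/mol for the barrier was 18.3 kcal/mol too low.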